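`CCC[N:2]1[C:9](=[O:1])[C:7](=[O:3])[CH:6]=[C:5]1c1ccccc1`

The bonds to look at, N2-C9 and C9-C7, carry their labels in `CCC[N:2]1[C:9](=[O:1])[C:7](=[O:3])[CH:6]=[C:5]1c1ccccc1>>CCC/[N:2]=[C:5](\c1ccccc1)[CH:6]=[C:7]=[O:3].[C-:9]#[O+:1]`. The step drawn here, read from left to right, is a loss of carbon monoxide from a pyrrole-2,3-dione to an imidoylketene. The starting material is a ring of five atoms. Its one nitrogen, N2, carries a propyl group and is bonded to C9 and C5. C9 and C7 are bonded to each other, and each is a carbonyl carbon: C9 holds O1 and C7 holds O3. C6 bears the ring's one hydrogen, and a double bond joins it to C5, which carries the phenyl group. Both bonds named at the start are single bonds to C9, and both break in this step. Neither product holds a bond between two atoms that were unbonded in the ring. C9 and O1 come away as a separate molecule, carbon monoxide, drawn with a triple bond C9-O1, a formal minus charge on C9 and a formal plus charge on O1. Each product is neutral as a whole. The other product is an open chain that runs N2, C5, C6, C7, O3. N2-C5 rises to a double bond, which gives the imine part, and N2 has two partners here, the propyl carbon and C5. C6-C5 drops to a single bond. C7-C6 rises to a double bond, and C7, with double bonds to C6 and to O3, is the ketene carbon. Electronic energies in the gas phase are used throughout; both levels are run on one set of geometries, from B3LYP-D3(BJ)/def2-SVP; a reaction energy is the difference between the separate, relaxed molecules of the two sides. The reaction energy of this step is 42.2 kcal/mol at B3LYP-D3(BJ)/def2-SVP, 32.9 kcal/mol at B3LYP-D3(BJ)/def2-TZVP, a shift of -9.3 kcal/mol. Over 226 counted steps of this class, the median shift is -9.1 kcal/mol, with eight of ten between -9.6 kcal/mol and -8.5 kcal/mol; among those counted, this step lies inside that span. For a further step in this class, the class's rule gives that step's reaction energy at B3LYP-D3(BJ)/def2-TZVP as the one at B3LYP-D3(BJ)/def2-SVP less 9.1 kcal/mol, usually to within 0.6 kcal/mol, that span's farthest reach from its median; it is the shift's spread that the margin measures: how near either level comes to the true value is another matter. Applied to this step, the rule turns 42.2 kcal/mol into 33.1 kcal/mol (less 9.1 kcal/mol); at B3LYP-D3(BJ)/def2-TZVP the calculation gives 32.9 kcal/mol; the difference, 0.2 kcal/mol, is inside the margin.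

How often such an estimate holds was counted on some computed cases of the class; for further cases it may hold less often.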